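`CCC/[C:7]([CH:4]=[O:9])=[C:6](\C)[CH3:8]`

Let me see what sits where. C7 carries a propyl chain and the aldehyde carbon C4. C4 holds O9 by a double bond. C6 is doubly bonded to C7. C6 carries two methyl groups, and one of them is C8. H8 sits on C8. So C8 and O9 are linked through C6, C7 and C4.

I write the step out: `CCC/[C:7]([CH:4]=[O:9])=[C:6](\C)[CH3:8]>>CCC/[C:7](=[CH:4]/[OH:9])[C:6](C)=[CH2:8]`.

As drawn, from left to right, this step is a [1,5] sigmatropic shift of hydrogen from a methyl group, cis to the carbonyl group, to the oxygen of an enone or enal, giving a dienol.

I list the changes. H8 has to travel from C8 to O9. H8-C8 breaks. H8-O9 forms. C8-C6 rises to a double bond. C7-C4 rises to a double bond. C6-C7 drops to a single bond. C4-O9 drops to a single bond. That is my map.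

Now, what would one expect from these structures alone? The forecaster reasoned that the step would be intrinsically costly, because a carbon-hydrogen sigma bond would have to break with no polar or acid assistance. It reasoned that the dienol would lie noticeably uphill of the aldehyde, because it would lose the strong carbonyl bond. The forecaster concluded that such a step would put its transition state toward the product side, so it expected a late one. The forecaster expected H8-C8 to change first, with H8-O9 closing just behind it. The forecaster pictured both events in one smooth passage with no intermediate.

I commit to those as the things to test. Now the calculation. What follows is electronic energy at B3LYP-D3(BJ)/def2-SVP in the gas phase, with each barrier counted from the minimum at the reactant end of the path, wherever nothing else is named. Bond orders are Wiberg bond orders in the IAO basis and charges are IAO charges.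

I watch H8 between C8 and O9. The point at 25% of the stretch of the path in which the bonds change has an electronic energy at B3LYP-D3(BJ)/def2-SVP in the gas phase of 18.0 kcal/mol above the minimum at the reactant end of the path, with 1.55 Å for H8-O9 (bond order 0.14), 1.14 Å for H8-C8 (0.76).

Where does the transition state lie? The transition state is reached at 44% of the stretch of the path in which the bonds change. The blind forecast that the transition state would be late does not hold: judged by how far the bond changes have come at the transition state, 53% on average (under 40% early, over 60% late), the transition state is central; the per cent of the stretch says where it lies on the way, which is another measure.

Do the two bonds to H8 change together or one after the other? H8-C8 and H8-O9 are about equally far along at the transition state. On the sequence, the blind forecast that H8-C8 would change before H8-O9 along the path stays open: the calculation does not settle it.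

How high is the saddle point? The calculation gives a 29.5 kcal/mol barrier at ωB97M-V/def2-TZVP//B3LYP-D3(BJ)/def2-SVP in the gas phase, in electronic energy, above the minimum at the reactant end of the path. Right beside it comes a 26.6 kcal/mol barrier at B3LYP-D3(BJ)/def2-SVP in the gas phase, in electronic energy, above the minimum at the reactant end of the path. The blind forecast of 36.0 kcal/mol for the barrier in electronic energy above the minimum at the reactant end of the path at B3LYP-D3(BJ)/def2-SVP in the gas phase turned out 9.4 kcal/mol too high.

How many stages are there? The blind forecast that the path would run in one stage holds: the path has a single stage.

On the other side of the transition state I check H8-O9 and H8-C8 again. The point at 73% of the stretch of the path in which the bonds change has an electronic energy at B3LYP-D3(BJ)/def2-SVP in the gas phase of 17.3 kcal/mol above the minimum at the reactant end of the path, with 0.99 Å for H8-O9 (bond order 0.72), 1.72 Å for H8-C8 (0.12).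

The point at 73% of that stretch is not the path's end: its energy stands 8.1 kcal/mol above the minimum at the product end of the path. The step carries a 9.2 kcal/mol reaction energy at B3LYP-D3(BJ)/def2-SVP in the gas phase, in electronic energy, between the minima at the two ends of the path.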